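`C[C:6](/[CH:1]=[C:2](/c1cccc(F)c1)[CH:5]=[CH2:4])=[C:7]=O`

The bonds to be made and broken between C7, C6, C1, C2, C5 and C4 are read from the reaction as drawn: `C[C:6](/[CH:1]=[C:2](/c1cccc(F)c1)[CH:5]=[CH2:4])=[C:7]=O>>C[C:6]1=[CH:1][C:2](c2cccc(F)c2)=[CH:5][CH2:4][C:7]1=O`. The step drawn here, read from left to right, is a six-electron ring closure of a dienylketene to a cyclohexa-2,4-dienone. The reactant has a backbone of six carbons, C7, C6, C1, C2, C5 and C4, open at both ends. At one end stands the ketene: C7 bears the oxygen through a double bond and is joined by a second double bond to C6, so C7 carries no hydrogen and no further substituent. C6 bears a methyl group and is linked by a single bond to C1. C1 bears one hydrogen and is joined by a double bond to C2. C2 bears the aryl substituent, a phenyl ring with fluorine meta to its point of attachment, and is linked by a single bond to C5. C5 bears one hydrogen and is joined by a double bond to C4, the methylene end of the backbone, with its two hydrogens. The backbone thus reads double, single, double, single, double from C7 to C4. One bond forms: C7-C4, between the two ends of the backbone. Nothing is severed, and each of the other bonds that change keeps its two atoms joined. C7-C6 drops to a single bond. C6-C1 rises to a double bond. C1-C2 drops to a single bond. C2-C5 rises to a double bond. C5-C4 drops to a single bond. The carbon-oxygen double bond at C7 stays in place, and each hydrogen stays on its atom. New in the product is a six-membered ring closed through C7-C4: C7 is now a ring ketone carbon bonded to C6 and C4, C4 is a ring methylene, and the ring carries two double bonds, one between C6 and C1 and one between C2 and C5, with the methyl group on C6 and the fluorinated aryl group on C2. In this class one molecule passes through the saddle point; level, geometries and harmonic frequencies: B3LYP-D3(BJ)/def2-SVP; an ideal gas, 298.15 K, 1 atm; barriers count from the minimum at the reactant end of the path. A Gibbs free energy of activation adds to the electronic barrier the changes in zero-point energy, thermal enthalpy and, times minus the temperature, entropy. In electronic energy 6.3 kcal/mol, in free energy 7.1 kcal/mol: this reaction's correction comes to +0.8 kcal/mol. The entropy term alone comes to +1.8 kcal/mol: a single molecule keeps its translation and nearly all its rotation on the way to the saddle point. Over 53 counted reactions of the class: a median of +1.0 kcal/mol, +0.6 kcal/mol to +1.2 kcal/mol for four in five; here it lies inside that range. Adding 1.0 kcal/mol to the electronic barrier of each of these reactions gave the one in free energy to within 0.4 kcal/mol in at least four cases in five: the margin to keep. Here: 6.3 kcal/mol plus 1.0 kcal/mol makes 7.3 kcal/mol, against 7.1 kcal/mol computed: 0.2 kcal/mol apart, inside the margin.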